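For the step `N#CC[N:5]=[N+:8]=[N-:4].CC[C:3](C)=[CH2:6]>>CC[C@@:3]1(C)[N:5](CC#N)[N:8]=[N:4][CH2:6]1`, which bonds are new, and how does this step stand within its class? On the left, the azide `N#CC[N:5]=[N+:8]=[N-:4]` carries a cyanomethyl group on N5, whose methylene joins N5 to the cyano group; N8 is the middle nitrogen with a formal positive charge, and N4 is the terminal nitrogen with a formal negative charge. The alkene `CC[C:3](C)=[CH2:6]` has its double bond between C3 and C6: C3 bears a methyl and an ethyl group, and C6 is a methylene end. As drawn, from left to right, this step is a 1,3-dipolar cycloaddition of an azide to an alkene. On the right stands one molecule, `CC[C@@:3]1(C)[N:5](CC#N)[N:8]=[N:4][CH2:6]1`, a ring of five atoms in the order C3, N5, N8, N4, C6. Two bonds form: N5-C3 joins the nitrogen that bears the cyanomethyl group to the carbon that bears methyl and ethyl, and N4-C6 joins the terminal nitrogen to the methylene end. No bond breaks. C3-C6 drops to a single bond, and N5-N8 drops to a single bond. N8 and N4 are joined by a double bond in the ring and carry no formal charge there. N5 now has three single bonds, to C3, N8 and the methylene of the cyanomethyl group, and C3 carries four different groups: methyl, ethyl, N5 and C6. Both levels are run on one set of geometries, from B3LYP-D3(BJ)/def2-SVP; all energies are electronic energies in the gas phase; a reaction energy is the difference between the separate, relaxed molecules of the two sides. This step's reaction energy is -30.9 kcal/mol at B3LYP-D3(BJ)/def2-SVP and -23.7 kcal/mol at B3LYP-D3(BJ)/def2-TZVP: the reaction energy shifts by +7.2 kcal/mol. For this class (636 counted steps), the median shift is +6.8 kcal/mol, with eight of ten between +6.1 kcal/mol and +8.1 kcal/mol; this step is among those counted and lies inside that span. For a further step in this class, add 6.8 kcal/mol to its reaction energy at B3LYP-D3(BJ)/def2-SVP to estimate the one at B3LYP-D3(BJ)/def2-TZVP; the margin is 1.3 kcal/mol (how far the span above reaches from its median); the margin is on the shift between the two levels alone, not on how accurate either level is. This step by the rule: -30.9 kcal/mol plus 6.8 kcal/mol comes to -24.1 kcal/mol; the value computed at B3LYP-D3(BJ)/def2-TZVP is -23.7 kcal/mol; the difference, 0.4 kcal/mol, is inside the margin.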